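Let us start with the bonds that change, read off the drawing.

`C[C:1](N)=[O:7].[H]/N=[CH:3]/N>>[H]/N=[C:3](/N)[O:7][C@@H:1](C)N`

We have an acetamide, with a methyl and an amino group on its carbonyl carbon, and a formamidine, whose central carbon carries an imine nitrogen, an amino group and one hydrogen. In the product the carbonyl oxygen bridges the two carbons. C1-H3 forms, O7-C3 forms, and C3-H3 breaks. For the start of the path, where the path begins, the two partners lie side by side in one complex.

Reactant end of the path, transition state, product end: in that order, the Wiberg orders (IAO basis, at B3LYP-D3(BJ)/def2-SVP) of the bonds that change: C1-H3 0.00, 0.47, 0.91; O7-C3 0.00, 0.33, 1.02; C3-H3 0.93, 0.35, 0.00; C1-O7 1.61, 1.13, 0.91.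

The four reacting atoms close a ring of four atoms at the transition state. H3 is the hydrogen on the amidine carbon C3, and O7 is the carbonyl oxygen that ends up on that same carbon; in the calculation, at the transition state C3-H3, which breaks, has gone through 62% of its change in bond order, the most among the bonds that form or break, and O7-C3, which forms, through 32%, the least. The synchronicity at the transition state is 0.83: it is counted only over the bonds that form or break (C1-H3, O7-C3 and C3-H3), not over those that only change their order, and 1 would mean that all of them have gone through the same share of their change in bond order.

The IAO charges on the named atoms, at B3LYP-D3(BJ)/def2-SVP, in e, again at the reactant end of the path, the transition state and the product end: H3 0.10, 0.00, 0.08; C3 0.15, 0.37, 0.43; O7 -0.52, -0.61, -0.37; C1 0.44, 0.37, 0.21.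

C3 sits between the imine nitrogen and the amino group of the formamidine, and it trades its hydrogen for the oxygen of the amide. By the computed charges, on the way to the transition state C3 has become more positive by 0.22 e: the largest such shift among the named atoms. Taken together, the named atoms bear more charge, whatever its sign, at the transition state than at either end of the path. Added up over the changing bonds that end at one atom, the Wiberg orders at the reactant end of the path, at the transition state and at the product end come to: C3 (O7-C3 and C3-H3): 0.93, 0.68, 1.02, lowest at the transition state.

For this exchange at C3 across the ring of four atoms, we arrive at a barrier in electronic energy above the separated molecules at ωB97M-V/def2-TZVP//B3LYP-D3(BJ)/def2-SVP in the gas phase that comes to 82.2 kcal/mol.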